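`C/[N:2]=[N+:3](\C)[N-:9]c1cccc(Cl)c1.FC(F)(F)[C:4]#[CH:1]`

Which bonds have to be made and which have to be broken among N2, N3, N9, C1 and C4? Read them off the reaction as drawn: `C/[N:2]=[N+:3](\C)[N-:9]c1cccc(Cl)c1.FC(F)(F)[C:4]#[CH:1]>>C[N:2]1[N:3](C)[N:9](c2cccc(Cl)c2)[C:4](C(F)(F)F)=[CH:1]1`. The step drawn here, read from left to right, is a 1,3-dipolar cycloaddition of an azimine to an alkyne.

Now go through it atom by atom. On the left you have two molecules. The azimine is a chain of three nitrogens: N2, N3 and N9. N2 carries a methyl group and is double-bonded to N3. N3 carries a second methyl group and the formal positive charge. N9 carries the formal negative charge and an aryl group, a phenyl ring with a chlorine in the meta position. The alkyne has its triple bond between C1 and C4. C1 is the terminal carbon and carries a hydrogen, and C4 carries the trifluoromethyl group.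

What has to be made? Two new bonds: N2-C1 forms, and N9-C4 forms. So the two ends of the nitrogen chain close onto the two alkyne carbons. The end with the methyl group, N2, goes to the carbon with the hydrogen, C1. The end with the aryl group, N9, goes to the carbon with the trifluoromethyl group, C4.

What has to be broken? As drawn, nothing comes apart outright. N2-N3 drops to a single bond, and C1-C4 goes from a triple to a double bond. N3-N9 is drawn as a single bond on both sides.

What does the product look like? It is a ring of five atoms, and you can read it round as N2, N3, N9, C4, C1 and back to N2. Each atom keeps its group: a methyl on N2, a methyl on N3, the aryl on N9, the trifluoromethyl on C4 and the hydrogen on C1. C1-C4 is the one double bond in the ring, and the product is drawn with no formal charges.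

At the saddle point the reacting atoms form a ring of five atoms. How far along the path does that saddle point lie, and where does this step stand in its class?

A bond's progress is the share made of its change in Wiberg bond order from end to end of the path; the energies, electronic, in the gas phase, at B3LYP-D3(BJ)/def2-SVP, count from the complex of the two partners. 16.2 kcal/mol is the barrier, -51.6 kcal/mol the reaction energy. At the saddle point N2-C1 measures 1.98 Å (bond order 0.42) and N9-C4 measures 2.35 Å (bond order 0.24). 30%: so far, on the mean, the two forming bonds have come at the saddle point; over 158 steps of the class, computed alike, the median is 30%, and the middle eight tenths run from 28% to 32%: this step lies inside that span. Of these steps the half with a reaction energy of -51.5 kcal/mol or under has its saddle points at a median of 29%, the other half at 30%: within a point of each other: in this class the two halves do not part; this step is of the more downhill half. Its class beside two others computed alike, in the order of their median reaction energies; each gives that median and the median of how far the bonds have come at the saddle points: this step's class, 158 steps: -51.5 kcal/mol, 30%; a loss of carbon dioxide from a beta-lactone ([2+2] cycloreversion to an alkene), 142 steps: -14.7 kcal/mol, 59%; a retro-Diels-Alder loss of an alkyne from a 7-oxanorbornadiene to a furan, 90 steps: +11.2 kcal/mol, 60%. Within 2 points of the median of this step's class: there lie eight of ten or more of its steps, and so much a next step of the class has to allow for.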